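The question is how high the barrier of this step is and how long its two changing bonds are at the transition state: `c1ccc(cc1)CC[c:6]1c2C=CC(Oc2c([C@@H]2c3c(OC(C)(C)C2)cc(O)cc3CCc2ccccc2)[c:1]([cH:4]1)[O:2][CH2:10][CH:5]=[CH2:9])(C)C>>c1cccc(CC[C:6]2=C3C=CC(OC3=C([C:1](=[O:2])[C@@H:4]2[CH2:9][CH:5]=[CH2:10])[C@H]2CC(Oc3c2c(cc(c3)O)CCc2ccccc2)(C)C)(C)C)c1`. Seeing these structures, the forecaster reasoned that the allyl group would move from O2 to C4 and that the ring would be left as a cyclohexadienone. The reaction is the Claisen rearrangement of an allyl aryl ether. In the reactant the allyl group is bonded through C10 to O2. In the product it is bonded through C9 to C4, its double bond has shifted from C9-C5 to C5-C10, C1 carries O2 as a carbonyl oxygen, and C6 carries the phenethyl group.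

The forecaster reasoned that the chromane substituent on the other ortho carbon would leave only C4 available. It thought that the same substituent might twist the allyl ether and help the reaction slightly. The forecaster argued that the chromene oxygen para to C4 would raise the electron density at C4 and should lower the barrier. The phenethyl group next to the new bond was thought to hinder it and should cancel part of that gain. The forecaster concluded that the barrier should sit close to that of the parent allyl aryl ether and slightly below it.

For the transition state, one would expect a somewhat dissociative structure in the forecaster's picture. It reasoned that C10-O2 would be well stretched, while it expected C9-C4 to remain long. The forecaster inferred that bond breaking should run slightly ahead of bond making and that the ring would resist being engaged until late.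

The answer comes from the calculation. A neural network potential named OrbMol v2 yielded structures and energies. Barriers count from the path's first minimum, as gas-phase electronic energy, except where stated. The reactant faces a 37.8 kcal/mol barrier. The blind guess of 35.0 kcal/mol for the barrier proved 2.8 kcal/mol too low. The energy balance of the step comes to a 5.3 kcal/mol reaction energy from start to end of the path. A single starting conformer underlies the barrier.

Next come the bonds themselves. Wiberg bond orders come from GFN2-xTB. How far have the bonds changed at the transition state? This structure shows a bond order of 0.33 for C9-C4 in the transition state and a bond order of 0.36 for C10-O2. Around C1 and C4 it has a bond order of 1.20 for C1-C4, a bond order of 1.26 for C4-C6 and a bond order of 1.39 for O2-C1. In the allyl unit it has a bond order of 1.44 for C5-C10 and a bond order of 1.48 for C9-C5.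

The lengths remain. In the product C9 and C4 are joined, with C9-C4 of length 1.55 Å at the path's end. The saddle point has C9-C4 of length 2.17 Å in the transition state. The forecast of 2.35 Å for C9-C4 was 0.18 Å too long. On the oxygen side, the reactant has C10-O2 at 1.42 Å at the start of the path. The saddle point shows C10-O2 of length 2.02 Å at the saddle point. The guess of 2.22 Å for C10-O2 lay 0.20 Å too long. The potential approximates ωB97M-V/def2-TZVPD. To agree with DFT on steps of this kind, the energy of the saddle point was lowered by three tenths of a kcal/mol.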